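`O=[N+]([O-])c1cccc([C:4]#[N+:5][N-:1][C:3](c2ccccc2)=[O:8])c1`

A: Start with the groups. C4 carries a phenyl ring with a nitro group in the meta position, and C3 carries a plain phenyl ring. C3 also holds O8 as a carbonyl oxygen. Between the two carbons lie N5 and N1, which makes an open chain of C4, N5, N1, C3 and O8. The step runs `O=[N+]([O-])c1cccc([C:4]#[N+:5][N-:1][C:3](c2ccccc2)=[O:8])c1>>O=[N+]([O-])c1cccc(-[c:4]2[o:8][c:3](-c3ccccc3)[n:1][n:5]2)c1`.

B: What bonds does that chain have on the reactant side?

A: C4 and N5 share a triple bond, with a formal plus on N5. N1 bears a formal minus and is singly bonded to both N5 and C3. C3 is doubly bonded to O8.

B: Which atoms have to meet?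

A: O8 and C4, the two ends of the chain. C4-O8 forms, and that closes the ring.

B: What does the product look like?

A: The product holds a five-membered ring of two carbons, two adjacent nitrogens and one oxygen, with both aryl groups still attached.

B: Count the other bonds on the drawings for me.

A: C3-O8 drops to a single bond. N1-C3 rises to a double bond. C4-N5 drops to a double bond. The bond between the two nitrogens is single on both sides.

B: And the formal charges?

A: The plus on N5 and the minus on N1 are gone in the product. The nitro group is drawn the same on both sides.

B: Does any hydrogen move?

A: None does. Every hydrogen stays on its ring, and reactant and product are isomers.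

B: How high is the barrier to this closure?

A: No structure was relaxed in a solvent: each number there rests on single points at the gas-phase geometries and is set against the gas phase; energies are electronic, at B3LYP-D3(BJ)/def2-SVP, the barrier counted from the minimum at the reactant end of the path; 0.5 kcal/mol or less counts as about the same. The calculation gives a barrier of 6.2 kcal/mol in the gas phase.

B: In acetonitrile the conductor-like model raises the barrier by 1.8 kcal/mol and SMD raises it by 2.0 kcal/mol.

A: In toluene the conductor-like model raises the barrier by 1.0 kcal/mol and SMD raises it by 1.6 kcal/mol.

B: In the conductor-like model the barrier comes out 0.8 kcal/mol higher in acetonitrile than in toluene.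

A: Charges are IAO charges.

B: The labelled atoms are C4, the carbon bearing the nitro-substituted ring; N5 and N1, the two nitrogens; C3, the carbon bearing the plain phenyl ring; and O8, the carbonyl oxygen: C4-O8 forms, N1-C3 rises to a double bond, C4-N5 drops to a double bond and C3-O8 drops to a single bond.

A: At the transition state the labelled atoms bear about as much charge, signs aside, as at the reactant end of the path. Of every 100 steps computed alike whose labelled atoms bear about as much charge, signs aside, at the transition state, acetonitrile in the conductor-like model lowers the barrier in 46, leaves it about the same in 36 and raises it in 18: this step is one of the 18 with the higher barrier; in SMD acetonitrile raises this step's barrier.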